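`COC[C:8](COC)=[CH:2][CH2:4][N:7]=[N+:1]=[N-:9]>>COC[C:8](COC)([CH:2]=[CH2:4])[N:9]=[N+:1]=[N-:7]`

`C1COC([C:8](C2OCCO2)=[CH:2][CH2:4][N:7]=[N+:1]=[N-:9])O1>>C1COC([C:8](C2OCCO2)([N:9]=[N+:1]=[N-:7])[CH:2]=[CH2:4])O1`

The two reactions shown share their class: either one, taken from left to right as drawn, is a [3,3]-sigmatropic shift of an allylic azide (Winstein rearrangement).

In both reactions the bond changes fall on the same six labelled atoms: the nitrogens N7, N1 and N9 and the carbons C4, C2 and C8. The left-hand side of each reaction is a single molecule with an azide chain attached through N7 to the methylene carbon C4. C4 is bonded to C2, and a double bond joins C2 to C8. The right-hand side is again a single molecule, an isomer of the left-hand one, with the azide chain attached through N9 to C8, and C2 and C4 form a terminal vinyl group. N9 is the open end of the chain on the left-hand side, and N7 is its open end on the right-hand side. The new bond N9-C8 forms and N7-C4 breaks. C4-C2 rises to a double bond, and C2-C8 drops to a single bond.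

The group that varies stands on C8, one of the atoms whose bonds change, and C8 carries two copies of it on each side. In the methoxymethyl member, each group is attached through a methylene carbon, whose oxygen carries a methyl group. In the 1,3-dioxolan-2-yl member, each group is a five-membered ring attached through the ring carbon lying between its two oxygens. On the right-hand side, C8 holds single bonds to both groups, to C2 and to N9.

One definition serves both members: right-hand side less left-hand side, taken between the reactant and the product, each at its lowest located minimum; structures are not part of the comparison: reactants and products are those optimised at B3LYP-D3(BJ)/def2-SVP for both levels; reaction energies are ranked with their signs, the more negative being the lower, and not ranked at 1.0 kcal/mol or less apart; the four reaction energies are electronic energies, computed for the gas phase.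

At B3LYP-D3(BJ)/def2-SVP the methoxymethyl member shows a reaction energy of 0.3 kcal/mol, the 1,3-dioxolan-2-yl member one of -1.1 kcal/mol; the two differ by 1.4 kcal/mol, with the 1,3-dioxolan-2-yl member the lower.

At B3LYP-D3(BJ)/def2-TZVP the reaction energy of the methoxymethyl member is 0.5 kcal/mol and that of the 1,3-dioxolan-2-yl member 0.3 kcal/mol: too close to call, the difference being 0.2 kcal/mol.

Subtracting the methoxymethyl member's reaction energy from the 1,3-dioxolan-2-yl member's gives the energy of a formal exchange: the 1,3-dioxolan-2-yl member's reaction forwards, the methoxymethyl member's backwards.

Between B3LYP-D3(BJ)/def2-SVP and B3LYP-D3(BJ)/def2-TZVP the shifts in reaction energy are +0.2 kcal/mol for the methoxymethyl member, +1.4 kcal/mol for the 1,3-dioxolan-2-yl member; that takes the difference from -1.4 kcal/mol to -0.2 kcal/mol: a change of 1.2 kcal/mol.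

For 106 pairs from 82 reactions of the class, this change of level shifts a reaction energy by 0.3 kcal/mol and the difference within a pair by 0.4 kcal/mol, median sizes; in eight pairs out of ten the difference changes by at most 0.9 kcal/mol; ranking is possible at B3LYP-D3(BJ)/def2-SVP for 82 pairs: at B3LYP-D3(BJ)/def2-TZVP the ranking comes out the same in 80, opposite in none, too close to call in 2; that count includes this pair.

Looking ahead to the next pair of this class, the difference at B3LYP-D3(BJ)/def2-SVP is kept as the estimate at B3LYP-D3(BJ)/def2-TZVP, with 0.9 kcal/mol either way covering eight cases out of ten; the lower member stays the lower in 80 of 82 pairs that can be ranked; here the difference is no steadier than a single reaction energy, whose median shift is 0.3 kcal/mol against 0.4 kcal/mol; the accuracy of either level is not what these counts test.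

This pair: a change of 1.2 kcal/mol in the difference, outside the 0.9 kcal/mol that covers eight pairs in ten; and a ranking is possible at B3LYP-D3(BJ)/def2-SVP (the 1,3-dioxolan-2-yl member lower) but not at B3LYP-D3(BJ)/def2-TZVP.

How often such an estimate holds was counted on some computed cases of the class; for further cases it may hold less often.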